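Which of two transition states, exo or endo, takes the ring of `O=[S@:6]1[CH2:4][C:8](c2ccncc2)=[CH:3][CH2:5][O:2]1` apart at the smaller barrier? The ring holds six atoms: four carbons, one sulfur and one oxygen. S6 is bonded to the ring oxygen O2 and to the methylene carbon C4, and it bears another oxygen outside the ring. O2 is bonded to a second methylene carbon, C5. Between the two methylene carbons lies the double bond C8-C3, and a pyridine ring stands on C8, attached through the carbon opposite its nitrogen.

Sulfur dioxide leaves this ring in the reaction as drawn, `O=[S@:6]1[CH2:4][C:8](c2ccncc2)=[CH:3][CH2:5][O:2]1>>O=[S:6]=[O:2].c1cc([C:8](=[CH2:4])[CH:3]=[CH2:5])ccn1`. Two bonds break, C4-S6 and C5-O2. They are of different kinds, one joining carbon to sulfur and the other carbon to oxygen, and their carbon ends differ too: C4 is joined to C8, which bears the pyridine ring, and C5 is joined to C3, which bears hydrogen. The four ring carbons rearrange into a diene: C4-C8 rises to a double bond, C3-C5 rises to a double bond, and C8-C3 drops to a single bond. C4 and C5 become the terminal methylene carbons, C8 and C3 the inner ones, with the pyridine ring in place on C8. Neither that ring nor its nitrogen is touched by any bond change as drawn. In the leaving fragment O2-S6 rises to a double bond.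

All of this is common to both paths. The exo path is drawn from `O=[S@:6]1[CH2:4][C:8](c2ccncc2)=[CH:3][CH2:5][O:2]1`, the endo path from `O=[S@@:6]1[CH2:4][C:8](c2ccncc2)=[CH:3][CH2:5][O:2]1`, and the two drawings differ solely in the sense at S6. They are mirror images, and either enantiomer can take either path. The paths go by their names, exo and endo, and at each transition state the reacting atoms form a ring of six atoms. How long are C4-S6 and C5-O2 at each transition state, how far along is each path there, how high is each barrier, and in what do the two transition states differ?

Following the first path to its saddle point, the calculation has C4-S6 at 2.28 Å and C5-O2 at 1.99 Å at the exo transition state. The rival optimised structure has C4-S6 at 2.23 Å and C5-O2 at 2.00 Å at the endo transition state. A word on the measure of progress: bond orders are Wiberg bond orders in the IAO basis, at B3LYP-D3(BJ)/def2-SVP. As for position, the transition state is central in both paths.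

The next question is the height of each barrier. The level is ωB97M-V/def2-TZVP//B3LYP-D3(BJ)/def2-SVP in the gas phase and the energies are given in electronic energy, unless something else is named; a barrier is counted from the reactant at its lowest located minimum. Set side by side, from the exo path to the endo path the barrier in electronic energy above the reactant at its lowest located minimum at ωB97M-V/def2-TZVP//B3LYP-D3(BJ)/def2-SVP in the gas phase goes down by 2.2 kcal/mol, from 25.9 kcal/mol to 23.7 kcal/mol. For the fork set out above, the endo path is favoured over the exo path, of the paths computed.

What, then, sets the two transition states apart? In the carbon-sulfur bond, C4-S6 at the endo transition state, 2.23 Å, is shorter than that bond at the exo transition state, 2.28 Å. The other measures of the two structures stand beside it, and the two paths are about the same in the C5-O2 distance, the share of its change in bond order that C4-S6 has made and the share of its change in bond order that C5-O2 has made, all at the transition state.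

Both paths end in the same two molecules, `O=S=O` and `C=CC(=C)c1ccncc1`. For the energy of the whole step, the reaction energy in electronic energy between the separate, relaxed molecules of the two sides at ωB97M-V/def2-TZVP//B3LYP-D3(BJ)/def2-SVP in the gas phase on the exo path, 9.9 kcal/mol, and that on the endo path, 9.9 kcal/mol, are about the same. The same two transition states carry a second pair of barriers as well, and the barrier in electronic energy above the reactant at its lowest located minimum at B3LYP-D3(BJ)/def2-SVP in the gas phase on the endo path, 19.5 kcal/mol, is lower than that on the exo path, 21.5 kcal/mol.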